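`COC(=O)c1ccc(/[CH:7]=[CH:8]\[CH2:9][O:4][C:5]#[N:1])cc1>>COC(=O)c1ccc([C@@H:7]([CH:8]=[CH2:9])[N:1]=[C:5]=[O:4])cc1`

`CC(C)O/[CH:7]=[CH:8]\[CH2:9][O:4][C:5]#[N:1]>>CC(C)O[C@@H:7]([CH:8]=[CH2:9])[N:1]=[C:5]=[O:4]`

Each of the two reactions drawn here, read from left to right, is a [3,3]-sigmatropic rearrangement of an allylic cyanate or thiocyanate to an isocyanate or isothiocyanate.

What stays the same in both reactions is the allylic cyanate unit. In each reactant the methylene carbon C9 carries the oxygen O4, O4 is bound to the cyano carbon C5, C5 is triple-bonded to the nitrogen N1, and C9 is joined to C8, which is double-bonded to C7. In both the 4-(methoxycarbonyl)phenyl member and the isopropoxy member, the new bond N1-C7 forms and O4-C9 breaks in the same step. As drawn, C8-C7 drops to a single bond, C9-C8 rises to a double bond, C5-O4 rises to a double bond, and N1-C5 goes from triple to double. The reacting atoms N1, C5, O4, C9, C8 and C7 form a ring of six atoms at the transition state. The one group that is changed sits on C7, the alkene carbon that gains the bond to nitrogen, and thus directly on a reacting atom. In the 4-(methoxycarbonyl)phenyl member that group is a benzene ring attached to C7 through one ring carbon, with a methyl ester at the opposite ring position. In the isopropoxy member it is an isopropyl ether oxygen bound directly to C7. Each product is an isocyanate: C7 is now a stereocentre bearing one hydrogen, the changed group, the nitrogen N1 and a vinyl group made of C8 and C9, with C9 as its methylene end.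

One set of geometries, from B3LYP-D3(BJ)/def2-SVP, serves both levels; either member's barrier starts from the reactant at its lowest located minimum; all barriers here are electronic energies in the gas phase; gaps of 1.0 kcal/mol or less are left uncalled. For the 4-(methoxycarbonyl)phenyl member the barrier at B3LYP-D3(BJ)/def2-SVP is 14.8 kcal/mol, for the isopropoxy member it is 9.3 kcal/mol: the two lie 5.5 kcal/mol apart, and the isopropoxy member has the lower barrier. At ωB97M-V/def2-TZVP the barrier is 19.6 kcal/mol for the 4-(methoxycarbonyl)phenyl member and 13.1 kcal/mol for the isopropoxy member: the two lie 6.5 kcal/mol apart, and the isopropoxy member has the lower barrier. The barriers move by +4.8 kcal/mol for the 4-(methoxycarbonyl)phenyl member and by +3.8 kcal/mol for the isopropoxy member between B3LYP-D3(BJ)/def2-SVP and ωB97M-V/def2-TZVP; taken as the isopropoxy member's barrier less the 4-(methoxycarbonyl)phenyl member's, the gap is -5.5 kcal/mol at B3LYP-D3(BJ)/def2-SVP and -6.5 kcal/mol at ωB97M-V/def2-TZVP, a move of 1.0 kcal/mol. For the 206 pairs counted in this class, which 148 reactions make up, 5.0 kcal/mol is the median size of a barrier's move and 0.7 kcal/mol that of a gap's; eight of ten gaps move by 1.5 kcal/mol or less; of the 141 pairs whose gap is called at B3LYP-D3(BJ)/def2-SVP, the order at ωB97M-V/def2-TZVP is the same in 126, the reverse in none and too close to call in 15; this pair is one of those counted. Where a further pair of the class comes in, the gap at ωB97M-V/def2-TZVP is usually found within 1.5 kcal/mol of the gap at B3LYP-D3(BJ)/def2-SVP; the barriers themselves move at least twice as far: 5.0 kcal/mol in the median against 0.7 kcal/mol; none of these numbers says how accurate either level is. Worked on this pair: a move of 1.0 kcal/mol, within the allowance of 1.5 kcal/mol; the order of the two holds, with the isopropoxy member the lower at B3LYP-D3(BJ)/def2-SVP as at ωB97M-V/def2-TZVP.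

How often such an estimate holds was counted on some computed cases of the class; for further cases it may hold less often.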